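Let us look at this reaction as drawn: `[CH:7]#[N+:9][CH2-:1].C1CC1[N:4]=[CH2:6]>>C1CC1[N:4]1[CH2:1][N:9]=[CH:7][CH2:6]1`. What sits on the reacting atoms? Take the left-hand molecule, a chain of three heavy atoms. C7 carries one hydrogen and a triple bond to N9. N9 stands in the middle of the chain, bears the formal positive charge and has no hydrogen. C1 is a methylene end, bonded to N9, and it bears the formal negative charge. Now the right-hand molecule. C6 is also a methylene end, joined by a double bond to N4. And what does N4 carry? A cyclopropyl group, attached through one of its ring carbons. That group is a ring of three carbons. Look for any group other than hydrogen on C7, C1 and C6, beyond the atoms of the two chains themselves: you find none, and the cyclopropyl group on N4 is the only one in this step. As drawn, from left to right, this step is a 1,3-dipolar cycloaddition of a nitrile ylide to an imine.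

What has to happen, then, to get from the left side of the arrow to the right? Two new bonds must form. C7-C6 forms: the carbon with the single hydrogen at one end of the ylide meets the methylene end of the imine. C1-N4 forms: the methylene end of the ylide meets the nitrogen that bears the cyclopropyl group. C6-N4 drops to a single bond. Does anything come apart? Every heavy atom stays bonded to its old neighbours, as you can check by walking along each chain in the product.

So what do you have on the right? The product is a ring of five atoms. Walk round it: N4, C1, N9, C7, C6, and back to N4. C1 is now a methylene group lying between the two nitrogens. C6 is a methylene group lying between C7 and N4. C7 keeps its hydrogen and has a double bond to N9. N4 has three single bonds, to C1, to C6 and to the cyclopropyl group, whose ring stays intact. And the formal charges of the left-hand molecule? The product as drawn has none. How far a bond has come means the share that it has made of its change in Wiberg bond order between the path's two ends; energies are electronic, at B3LYP-D3(BJ)/def2-SVP, in the gas phase, counted from the complex of the two partners. This step's barrier is 8.9 kcal/mol and its reaction energy -55.9 kcal/mol. The saddle point has C7-C6 at 2.29 Å (bond order 0.31) and C1-N4 at 2.32 Å (bond order 0.25). The 31 steps of its class, computed alike, have a median of 26% for how far the two forming bonds have come at the saddle point, and eight of ten lie between 25% and 27%; here it is 27% on the mean: this step lies at the upper edge of that span, within a point of its end. Halved at the median of their reaction energies, -57.1 kcal/mol, these steps show a median of 26% at the saddle points of the more downhill half and of 27% in the other half: within a point of each other: in this class the two halves do not part; this step is of the less downhill half. Taken class by class, 154 classes computed alike: the classes' saddle points lie at a median of 26% in the third with the most downhill median reaction energies (-108.0 kcal/mol to -35.0 kcal/mol), 39% in the middle third, 51% in the third at the uphill end (-10.0 kcal/mol to +38.3 kcal/mol); this step's class, at -57.1 kcal/mol, belongs to the first third; for related steps textbooks know this direction, the more downhill the earlier the saddle point, as the Hammond postulate. On a next step of this step's class allow for one point to either side of the class's median: eight of ten or more of its steps lie within that. B3LYP-D3(BJ)/def2-SVP puts this step's reaction energy too high: on the same geometries ωB97M-V/def2-TZVP gives -62.9 kcal/mol. At ωB97M-V/def2-TZVP the median reaction energy for this step's class would be about -64 kcal/mol in place of -57.1 kcal/mol.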